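Start with what the forecaster could see, and what it could see nothing of. It had the two drawn structures, the list of bonds that change, and the method. It had no energy, no length, no bond order. You are in the same position for the next few minutes, so look at the drawings with me.

The reactant is `N=[C:5]=[N:6][O:9][CH3:1]`. The methyl carbon C1 is bonded to O9, O9 is bonded to N6, and N6 is doubly bonded to C5, which carries a second double bond to the terminal nitrogen. The product is `[NH+]#[C:5][N:6]([O-:9])[CH3:1]`. What has moved? The methyl group. C1-O9 breaks and C1-N6 forms, while O9 stays on N6 and now bears a formal negative charge; C5-N6 drops from a double to a single bond, and the terminal nitrogen is drawn with a formal positive charge and a triple bond to C5. The methyl group shifts between two neighbouring atoms.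

How did the forecaster go on from there? The forecaster pictured C1 partly bonded to O9 and to N6 in a three-centre arrangement. It reasoned that a saturated methyl group would get no orbital help in such a shift. The forecaster thought the lone pair on N6 would be tied up with the cumulated system, so it expected a costly migration. The forecaster argued that a charge-separated product should be unfavourable in the gas phase, and it expected the transition state to come late for that reason. The forecaster judged that both changing bonds would be stretched in a tight geometry, and that the forming bond should be the shorter of the two.

Now to the computed structure, geometry before energy. Where does the methyl carbon stand relative to its new partner? The optimised saddle point has a C1-N6 distance of 1.79 Å at the transition state, against a C1-N6 distance of 1.48 Å at the product end of the path. On this distance, the blind forecast of 1.98 Å for C1-N6 at the transition state is 0.19 Å longer than the calculated value.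

And the bond to oxygen? It starts from a C1-O9 distance of 1.41 Å at the reactant end of the path, and the saddle point shows a C1-O9 distance of 1.91 Å at the transition state. The forecast of 2.05 Å for C1-O9 is 0.14 Å longer than the calculated value and counts as a hit.

Is this really the motion you have in mind? The vibrational analysis yields a single imaginary frequency of 870i cm-1. Within that mode, C1-N6 makes up 58% of the stretching of the two forming and breaking bonds in the imaginary mode, and C1-O9 makes up 42% of the stretching of the two forming and breaking bonds in the imaginary mode.

Next you want to know how far the bonding has changed, and for that a convention is needed: by bond order is meant the Wiberg bond order in the IAO basis, by charge the IAO charge. In these terms C1-N6 has made 50% of its change in bond order at the transition state, and C1-O9 has made 65% of its change in bond order. For the pair, the two forming and breaking bonds have made 58% of their change in bond order on average. Regarding the place of the saddle point on the path, the blind forecast that the transition state would be late does not hold: the transition state is central.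

What happens to the charge on the oxygen that is left by the methyl group? The analysis assigns -0.27 e on O9 at the reactant end of the path and -0.46 e on O9 at the transition state.

Only now do you need energies, and you need to know how they are counted: what follows is electronic energy at B3LYP-D3(BJ)/def2-SVP in the gas phase wherever nothing else is named, with each barrier counted from the minimum at the reactant end of the path. The two ends of the path are separated by a 20.1 kcal/mol reaction energy in electronic energy between the minima at the two ends of the path at B3LYP-D3(BJ)/def2-SVP in the gas phase. How high is the climb to the saddle point? The calculation gives an 80.8 kcal/mol barrier in electronic energy above the minimum at the reactant end of the path at B3LYP-D3(BJ)/def2-SVP in the gas phase. Set beside that number, the blind forecast of 52.0 kcal/mol for the barrier in electronic energy above the minimum at the reactant end of the path at B3LYP-D3(BJ)/def2-SVP in the gas phase lies 28.8 kcal/mol under the calculated value.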